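The reaction as drawn is `CC(=O)/[CH:2]=[N+:1](/C)[O-:4].FC(F)(F)C(F)(F)[CH:3]=[CH2:8]>>CC(=O)[C@H:2]1[N:1](C)[O:4][CH2:8][C@H:3]1C(F)(F)C(F)(F)F`. The step drawn here, read from left to right, is a 1,3-dipolar cycloaddition of a nitrone to an alkene. On the nitrone, C2 carries one hydrogen and an acetyl group, whose carbonyl carbon stands directly next to this reacting atom. C2 is double-bonded to N1, which carries a methyl group and the formal positive charge. O4 is bonded to N1 and carries the formal negative charge. On the alkene, C3 carries one hydrogen and the pentafluoroethyl group, whose carbon with two fluorines is attached directly to C3. C8 is the unsubstituted methylene end of the double bond C3-C8. Two bonds form: C2-C3 joins the carbon bearing the acetyl group to the carbon bearing the fluorinated group, and O4-C8 joins the oxygen to the methylene end. C2-N1 drops to a single bond, and C3-C8 drops to a single bond as well. The product has a new five-membered ring of C2, C3, C8, O4 and N1, with no formal charges; C2 now bears the acetyl group and C3 the pentafluoroethyl group, and both are drawn as stereocentres. At the saddle point the reacting atoms form a ring of five atoms, in the exo shape, with the carbonyl group on C2 s-trans. In this class two molecules meet at the saddle point; level, geometries and harmonic frequencies: B3LYP-D3(BJ)/def2-SVP, gas phase; both barriers count from the separated molecules. To the electronic barrier is added the change in zero-point energy, the energy that a molecule's vibrations keep even at absolute zero. This step's barrier is 7.9 kcal/mol in electronic energy and 9.1 kcal/mol with zero-point energy: a correction of +1.2 kcal/mol. Among 319 steps of this class the correction runs from +1.2 kcal/mol to +1.9 kcal/mol in four cases of five, with +1.6 kcal/mol as its median; the step told here lies at the lower end of that range. With 1.6 kcal/mol added, the electronic barrier met the barrier with zero-point energy within 0.4 kcal/mol in at least four of five counted steps; the same serves for a further step of the class. Checked on this step itself: 9.5 kcal/mol from the rule, 9.1 kcal/mol from the calculation, a distance of 0.4 kcal/mol, inside the margin.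

How often such an estimate holds was counted on some computed cases of the class; for further cases it may hold less often.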